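The question is this: for the step `C/[CH:8]=[N:5]\[CH:1]=[C:6](/C)C(N)O>>C/[CH:8]=[N+:5]1\[CH-:1][C@:6]1(C)[C@H](N)O`, how high is the barrier, how long is the new bond at the saddle point, and where on the path does that saddle point lie?

The forecaster could see only the structures, the bonds that change, the level and the medium; it could see no number of the calculation. The structures show an open chain in which C8 is double bonded to N5, N5 is single bonded to C1, and C1 is double bonded to C6. C6 bears a methyl group and a carbon that carries an amino group and a hydroxyl group. The product as drawn holds a three-membered ring. In that ring C6-N5 forms and C6-C1 drops to a single bond. N5 carries a formal positive charge and C1 a formal negative charge.

From these structures one would expect a costly step. The forecaster reasoned that the open chain would give up its conjugation across four atoms and take on separated charges. It mistakenly expected C1 to hold a bare carbanion with only the charged nitrogen beside it for help; the product as drawn is an azomethine ylide, in which C8 can share the negative charge. The forecaster judged that the product should lie strongly uphill. The forecaster concluded that the transition state should therefore resemble the product closely and be late. It thought the ring should be largely formed at that point. C6-N5 should by then be shorter than a van der Waals contact but still longer than a normal single bond. The forecaster inferred the height of the barrier from the same cost.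

The calculation finds a saddle point with a single imaginary frequency of 442i cm-1, and the path runs in one stage. For the new bond, the optimised structures have C6-N5 measuring 1.46 Å at the product end of the path and C6-N5 measuring 1.77 Å at the transition state. The forecast of 1.90 Å for C6-N5 is 0.13 Å longer than the calculated value and counts as a hit.

How far has the electronic change come at that point? By bond order is meant the Wiberg bond order in the IAO basis, by charge the IAO charge, at B3LYP-D3(BJ)/def2-SVP. The path starts with N5 with a charge of -0.27 e at the reactant end of the path and reaches N5 with a charge of -0.08 e at the transition state. Beside that nitrogen stand C6 with a charge of 0.01 e at the reactant end of the path and C6 with a charge of 0.15 e at the transition state. The three bonds in play show a C6-N5 bond order of 0.56, a C6-C1 bond order of 1.20 and a C8-N5 bond order of 1.59. C6-N5 has made 63% of its change in bond order. The blind forecast that the transition state would be late holds: the saddle point is late.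

The energies remain. What follows is electronic energy at ωB97M-V/def2-TZVP on geometries from B3LYP-D3(BJ)/def2-SVP in the gas phase wherever nothing else is named, with each barrier counted from the minimum at the reactant end of the path. The ring closure carries a reaction energy in electronic energy between the minima at the two ends of the path at ωB97M-V/def2-TZVP//B3LYP-D3(BJ)/def2-SVP in the gas phase that comes to 55.6 kcal/mol. For the climb to the saddle point, the calculation gives a 67.3 kcal/mol barrier in electronic energy above the minimum at the reactant end of the path at ωB97M-V/def2-TZVP//B3LYP-D3(BJ)/def2-SVP in the gas phase. The blind forecast of 50.0 kcal/mol for the barrier in electronic energy above the minimum at the reactant end of the path at ωB97M-V/def2-TZVP//B3LYP-D3(BJ)/def2-SVP in the gas phase lies 17.3 kcal/mol under the calculated value.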